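Look at the two partners on the board, `CC(=O)[CH:6]=[N+:9]=[N-:5]` and `C[C:7](C)=[CH:4]C1CC1`. In the first, C6 carries a hydrogen and the acetyl group, and it is joined to N9, which is joined to the terminal N5. In the second, the double bond joins C7, which carries two methyl groups, to C4, which carries a hydrogen and the cyclopropyl group. We want to close a ring of five atoms from these two molecules, and in every path C4-C7 and C6-N9 drop to single bonds.

The ends C6 and N5 can meet the alkene in two ways. On path 4, leading to `CC(=O)[C@H:6]1[N:9]=[N:5][C:7](C)(C)[C@@H:4]1C1CC1`, and on path 3, leading to `CC(=O)[C@H:6]1[N:9]=[N:5][C:7](C)(C)[C@H:4]1C1CC1`, C6-C4 and N5-C7 form. On path 1, leading to `CC(=O)[C@H:6]1[N:9]=[N:5][C@H:4](C2CC2)[C:7]1(C)C`, and on path 2, leading to `CC(=O)[C@H:6]1[N:9]=[N:5][C@@H:4](C2CC2)[C:7]1(C)C`, C6-C7 and N5-C4 form. Within each pair the same bonds form, and the two products differ in the drawn configuration at C4.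

From these structures, two questions should decide the order of the barriers: the pairing of the ends and the relation of acetyl to cyclopropyl. The forecaster reasoned that the acetyl group would make C6 the wider end of the dipole. The forecaster expected that C6 would seek the less substituted carbon C4 and that the slender N5 would take C7. The frontier orbital of the alkene was thought to lean toward C4, where the carbon end should attack. C7 should tolerate developing positive character as the nitrogen bonds to it. Paths 3 and 4 should therefore lie below paths 1 and 2, where the acetyl-bearing carbon would stack over the two methyl groups of C7. The forecaster pictured the groups on C6 and C4 lying side by side at the saddle point. A cis pair of acetyl and cyclopropyl would be eclipsed there, whereas a trans pair would set acetyl over the small hydrogen. The forecaster expected that the trans product of path 4 would come lowest and that the cis product of path 3 would sit slightly above it. Across C7 in the other pair, the cis-trans difference should be small. The forecaster expected that the trans arrangement of path 1 would still edge out the cis arrangement of path 2.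

The level is ωB97M-V/def2-TZVP//B3LYP-D3(BJ)/def2-SVP in the gas phase, the energies are given in electronic energy and a barrier is counted from the separated molecules, unless something else is named. Concerning the four barriers, the blind forecast that the barriers would rise in the order path 4, path 3, path 1 and path 2 holds as far as the calculation tells them apart: in rising order of the barrier in electronic energy above the separated molecules at ωB97M-V/def2-TZVP//B3LYP-D3(BJ)/def2-SVP in the gas phase: path 4, 20.3 kcal/mol, and path 3, 21.0 kcal/mol, about the same; path 2, 22.1 kcal/mol, and path 1, 22.2 kcal/mol, about the same.

Now we walk to the saddle points. At each one the reacting atoms form a ring of five atoms, and the acetyl carbonyl is s-trans. The bond orders are of Wiberg's kind, in the IAO basis, at B3LYP-D3(BJ)/def2-SVP. The transition state is early in all four paths.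

We begin with path 4, where the optimised structure has C6-C4 at 2.25 Å and N5-C7 at 2.18 Å at the transition state of path 4. On this path the two forming bonds have made 35% of their change in bond order on average, and we read a synchronicity of 0.99 at the transition state of path 4. N5-C7 and C6-C4 are about equally far along at the transition state of path 4.

Path 3 keeps the same pairing and shows C6-C4 at 2.29 Å and N5-C7 at 2.16 Å at the transition state of path 3. The two forming bonds have made 36% of their change in bond order on average, and we read a synchronicity of 0.99 at the transition state of path 3.

Turning to the other pairing, path 1 has C6-C7 at 2.26 Å and N5-C4 at 2.17 Å at the transition state of path 1. The two forming bonds have made 37% of their change in bond order on average, alongside a synchronicity of 0.98 at the transition state of path 1. N5-C4 and C6-C7 are about equally far along at the transition state of path 1.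

Path 2 arrives at C6-C7 at 2.27 Å and N5-C4 at 2.16 Å at the transition state of path 2. The two forming bonds have made 37% of their change in bond order on average, alongside a synchronicity of 0.98 at the transition state of path 2. N5-C4 and C6-C7 are about equally far along at the transition state of path 2.

Back to the pair that shares C6-C4. Set side by side, the barrier in electronic energy above the separated molecules at ωB97M-V/def2-TZVP//B3LYP-D3(BJ)/def2-SVP in the gas phase of path 3 and that of path 4 lie 0.7 kcal/mol apart, which counts as about the same. Path 4 and path 3 lie too close to name a winner. For path 1, the barrier in electronic energy above the separated molecules at ωB97M-V/def2-TZVP//B3LYP-D3(BJ)/def2-SVP in the gas phase of path 4 lies 1.9 kcal/mol below that of path 1. For path 2, the barrier in electronic energy above the separated molecules at ωB97M-V/def2-TZVP//B3LYP-D3(BJ)/def2-SVP in the gas phase of path 2 lies 1.8 kcal/mol above that of path 4.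

And the four ring products? In rising order of the reaction energy in electronic energy between the separate, relaxed molecules of the two sides at ωB97M-V/def2-TZVP//B3LYP-D3(BJ)/def2-SVP in the gas phase: path 4, -34.6 kcal/mol; path 3, -31.6 kcal/mol, and path 2, -31.2 kcal/mol, and path 1, -30.7 kcal/mol, about the same.

We can read the four barriers a second way. Path 4 has a 15.6 kcal/mol barrier in electronic energy above the separated molecules at B3LYP-D3(BJ)/def2-SVP in the gas phase on path 4. Path 3 shows a 16.7 kcal/mol barrier in electronic energy above the separated molecules at B3LYP-D3(BJ)/def2-SVP in the gas phase on path 3. Path 1 has a 17.8 kcal/mol barrier in electronic energy above the separated molecules at B3LYP-D3(BJ)/def2-SVP in the gas phase on path 1. Path 2 comes to a 17.7 kcal/mol barrier in electronic energy above the separated molecules at B3LYP-D3(BJ)/def2-SVP in the gas phase on path 2.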